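What sits at the reacting atoms? Read it off the drawing, `C=[C:7]([O:5]O)[CH:6]=[O:9]>>C=[C:7]1[O:9][CH:6]1[O:5]O`: C7 carries a hydroperoxy group through O5 and a methylene end through a double bond, and right beside it stands C6, the carbon of an aldehyde group, with O9 as its carbonyl oxygen. In this step, as in every member of its class, two carbon-oxygen bonds form, a carbon-oxygen bond breaks and a carbon-oxygen double bond becomes a single bond; the members are steps that start from one molecule, all from two public data sets and recomputed here. In the steps of one class the same bonds change and the same ones share an atom; the members have at most 10 non-hydrogen atoms.

You have one molecule here, three carbons in a row: the methylene carbon, C7 and C6, which also bears a hydrogen. O5 is bonded to a second oxygen, and that oxygen ends in a hydrogen. Which bond is lost? C7-O5 breaks. Where does O5 find its new carbon? On the neighbour: C6-O5 forms. And the carbonyl oxygen? C6-O9 drops to a single bond, and C7-O9 forms. At the saddle point the reacting atoms C6, C7, O5 and O9 form a ring of four atoms. What is new in the product, `C=[C:7]1[O:9][CH:6]1[O:5]O`? A three-membered ring of C6, C7 and O9, in which C7 now bears the methylene end and C6 bears the hydroperoxy group through O5.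

In this class one molecule passes through the saddle point; level, geometries and harmonic frequencies: B3LYP-D3(BJ)/def2-SVP, gas phase; both barriers count from the minimum at the reactant end of the path. The energy that vibrations keep at absolute zero, the zero-point energy, differs between starting point and saddle point: that difference is added to the electronic barrier. With zero-point energy the barrier of this step reads 84.7 kcal/mol, in electronic energy 87.8 kcal/mol: they differ by the correction, -3.1 kcal/mol. -1.8 kcal/mol is the median correction over 65 of the class's steps, and -3.2 kcal/mol to -1.1 kcal/mol holds four in five of them; the step told here lies inside that range. A margin of 1.4 kcal/mol around the electronic barrier less 1.8 kcal/mol took in at least four in five of these steps: keep it for a further step. Applied here the rule yields 86.0 kcal/mol, the calculation 84.7 kcal/mol; that leaves 1.3 kcal/mol, which is inside the margin.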